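On seeing the structures, a forecaster would look first at the diazo group at the end of the ketone chain. The step as drawn is `O=[C:8]([CH:7]=[N+:1]=[N-:5])[CH2:3]Cc1ccccc1>>[N:5]#[N:1].O=[C:8]=[CH:7][CH2:3]Cc1ccccc1`. The step drawn here, read from left to right, is a Wolff rearrangement.

The drawing can be read atom by atom. On the left, C8 is the carbonyl carbon, and it carries two carbon neighbours. One is C7, which bears a hydrogen and is joined to N1, and N1 is joined in turn to the terminal nitrogen N5. As drawn, N1 has a formal positive charge and N5 a formal negative charge. The other neighbour of C8 is the methylene carbon C3, which leads through a second methylene group to a phenyl ring. On the right, N1 and N5 have left as dinitrogen, joined by a triple bond. C3 now stands on C7, and C8 keeps its oxygen, so C8 has two double bonds, one to oxygen and one to C7. The drawing therefore demands three changes of connection: C7-N1 breaks, C3-C8 breaks and C3-C7 forms. The phenyl ring of six carbons and the second methylene group are drawn alike on both sides.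

The forecaster reasoned that the diazo group was strongly polarised and that its carbon-nitrogen bond was weak for that reason. It reasoned that stretching this bond would be the main cost of the step. The forecaster judged C3 a simple saturated alkyl group, and it expected the shift of that group to lend limited assistance. The forecaster inferred its figure for the barrier from those two points. The forecaster pictured the departure of dinitrogen as well underway at the transition state, and it pictured the alkyl shift as having hardly begun. It expected C3-C8 to be slightly longer than a normal single bond, and it expected C3-C7 to remain a long contact. The forecaster concluded that the transition state would be early since the migration would be so little advanced.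

The calculation can now be followed from the geometry onward, beginning with the two bonds that must break. The optimised reactant has C3-C8 at 1.53 Å at the reactant end of the path and C7-N1 at 1.31 Å. The new bond has its own reference on the other side, where the optimised structure has C3-C7 at 1.51 Å at the product end of the path. How far apart are the atoms at the saddle point? The forming contact stands at C3-C7 at 2.22 Å at the transition state. The forecast of 2.20 Å for C3-C7 was 0.02 Å too short, which counts as a hit. The bond that the migrating carbon must leave stands at C3-C8 at 1.60 Å. The forecast of 1.62 Å for C3-C8 was 0.02 Å too long, which counts as a hit. C3-C7 at the transition state, 2.22 Å, is longer than C3-C8, 1.60 Å. The remaining bond on the list, the one to the departing nitrogen, stands at C7-N1 at 2.13 Å at the transition state.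

Distances alone leave open how far each bond has travelled, and a second measure is needed. Charges are IAO charges and bond orders are Wiberg bond orders in the IAO basis, at B3LYP-D3(BJ)/def2-SVP. The saddle point has a bond order of 0.19 for C3-C7 at the transition state, a bond order of 0.78 for C3-C8 and a bond order of 0.24 for C7-N1. The bond order of C3-C8 at the transition state, 0.78, is larger than that of C7-N1, 0.24. The two bonds that stay intact throughout have their own values, with a bond order of 1.42 for C8-C7 at the transition state and a bond order of 2.91 for N1-N5. Measured along the whole path, C7-N1 has covered 82% of the way to its product bond order. By the same yardstick, C3-C7 has covered 18% of the way to its product bond order, and C3-C8 has covered 19% of the way to its product bond order. The three forming and breaking bonds have made 40% of their change in bond order on average. The blind forecast that the transition state would be early holds: the saddle point is early. C7-N1 is further along than C3-C7 at the transition state, and C7-N1 is further along than C3-C8 at the transition state. What of the course of the path as a whole? The path has a single stage. Along the path C7-N1 changes before C3-C7, and along the path C7-N1 changes before C3-C8.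

The atoms of the breaking bond to nitrogen can be compared between the two structures. The reactant carries a charge of 0.26 e on N1 at the reactant end of the path, and the saddle point carries a charge of 0.03 e on N1 at the transition state. At the carbon on the other side of that bond, the reactant carries a charge of -0.29 e on C7 at the reactant end of the path, and the saddle point carries a charge of -0.22 e on C7 at the transition state.

The energies remain, and their convention comes first: the level is ωB97M-V/def2-TZVP//B3LYP-D3(BJ)/def2-SVP in the gas phase and the energies are given in electronic energy, unless something else is named; a barrier is counted from the minimum at the reactant end of the path. From one end of the path to the other, the step comes to a reaction energy of -33.6 kcal/mol in electronic energy between the minima at the two ends of the path at ωB97M-V/def2-TZVP//B3LYP-D3(BJ)/def2-SVP in the gas phase. What do continuum media do to the climb? Going from the gas phase to a conductor-like polarizable continuum model of acetonitrile at B3LYP-D3(BJ)/def2-SVP, in electronic energy, lowers the barrier, counted from the reactant at its lowest located minimum, by 1.2 kcal/mol. With the second model of that medium, going from the gas phase to the SMD (solvation model based on density) continuum model of acetonitrile at B3LYP-D3(BJ)/def2-SVP, in electronic energy, moves the barrier, counted from the reactant at its lowest located minimum, by 0.7 kcal/mol, which counts as about the same. Going from the gas phase to a conductor-like polarizable continuum model of toluene at B3LYP-D3(BJ)/def2-SVP, in electronic energy, moves the barrier, counted from the reactant at its lowest located minimum, by 0.6 kcal/mol, which counts as about the same. The remaining model gives a parallel entry: going from the gas phase to the SMD (solvation model based on density) continuum model of toluene at B3LYP-D3(BJ)/def2-SVP, in electronic energy, moves the barrier, counted from the reactant at its lowest located minimum, by 0.6 kcal/mol, which counts as about the same. The last question is the height of the barrier across the functionals and basis sets. On the geometries optimised at B3LYP-D3(BJ)/def2-SVP, the saddle point's and those of the minima on both sides, the barrier in electronic energy above the minimum at the reactant end of the path in the gas phase comes to 44.0 kcal/mol at B3LYP-D3(BJ)/def2-SVP, 41.6 kcal/mol at B3LYP/6-31G(d), 40.8 kcal/mol at B3LYP-D3(BJ)/6-31G(d), 38.9 kcal/mol at B3LYP-D3(BJ)/def2-TZVP and 35.2 kcal/mol at ωB97M-V/def2-TZVP. The blind forecast of 29.0 kcal/mol for the barrier in electronic energy above the minimum at the reactant end of the path at ωB97M-V/def2-TZVP//B3LYP-D3(BJ)/def2-SVP in the gas phase was 6.2 kcal/mol too low.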